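I start with what is drawn. The organic partner is `C[C:4]1([C:2](N)=[CH2:9])O[CH:1]1O`. It holds a three-membered ring made of C1, C4 and an oxygen atom. C1 bears a hydroxyl group and one hydrogen atom. C4 bears a methyl group and is joined to C2. C2 bears an amino group and is doubly bonded to the methylene end C9. The other partner is `[H][H]`, nothing but Ha and Hb.

Now the product, `C/[C:4](O[CH2:1]O)=[C:2](/N)[CH3:9]`. I compare atom by atom. C1-Ha forms. C9-Hb forms. Ha-Hb breaks. C1-C4 breaks, so the small ring is gone and C1 hangs on the oxygen atom alone. C9-C2 drops to a single bond. C4-C2 rises to a double bond. I count the reacting atoms at the saddle point: C1, C4, C2, C9, Hb, Ha. They close a ring of six atoms.

What would one expect from these structures alone? The forecaster reasoned that the amino group on C2 would make C9 the end that pulls Hb over as a proton-like hydrogen. It reasoned that the two oxygen atoms on C1 would steady positive charge there, so that C1 should take Ha as a hydride-like hydrogen. The forecaster concluded that such a push and pull should make the transfer uneven. Ha-Hb was expected to change before C9-Hb, with C9-Hb expected close behind. The making of C1-Ha and the opening of the ring should come afterwards, so the forecaster pictured a path in two stages. The forecaster thought that splitting the two-hydrogen partner with no metal should be costly, and it thought that the opening of the small ring and the polarised substrate should bring the cost down. The saddle point should be central on the way.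

Now I walk the path. Two conventions come before anything else. For the energies, energies are given in electronic energy at B3LYP-D3(BJ)/def2-SVP in the gas phase, unless something else is named, and a barrier is counted from the complex of the two partners. For the bonds, by bond order is meant the Wiberg bond order in the IAO basis.

I look at the reactant end, at the four bonds that are made or broken. There, 5% into the stretch of the path in which the bonds change, the electronic energy at B3LYP-D3(BJ)/def2-SVP in the gas phase stands at 25.4 kcal/mol above the complex of the two partners; C1-Ha is 2.13 Å long (bond order 0.02), C9-Hb is 2.00 Å long (0.05), Ha-Hb is 0.76 Å long (0.93), C1-C4 is 1.60 Å long (0.85).

Where is the top? The transition state comes at 64% of the stretch of the path in which the bonds change. The height of that top is a barrier in electronic energy above the complex of the two partners at B3LYP-D3(BJ)/def2-SVP in the gas phase that comes to 59.3 kcal/mol. Beside it I set the second level, with a barrier in electronic energy above the complex of the two partners at ωB97M-V/def2-TZVP//B3LYP-D3(BJ)/def2-SVP in the gas phase that comes to 66.0 kcal/mol. On the height, the blind forecast of 42.0 kcal/mol for the barrier in electronic energy above the complex of the two partners at B3LYP-D3(BJ)/def2-SVP in the gas phase was 17.3 kcal/mol too low. Regarding the place of the saddle point, the blind forecast that the transition state would be central holds: judged by how far the bond changes have come, the transition state is central.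

Next I ask how the two hydrogen atoms leave each other while Ha settles on C1. In the calculation, along the path Ha-Hb and C1-Ha change together. As to the sequence, the blind forecast that Ha-Hb would change before C9-Hb along the path stays open: the calculation does not settle it. The forecast that the path would run in two stages does not hold: along the path the bonds change in one stage.

What remains is the product end. I look at the same four bonds again. Here, 96% into the stretch of the path in which the bonds change, the electronic energy at B3LYP-D3(BJ)/def2-SVP in the gas phase stands at 24.9 kcal/mol above the complex of the two partners; C1-Ha is 1.15 Å long (bond order 0.88), C9-Hb is 1.15 Å long (0.90), Ha-Hb is 1.62 Å long (0.03), C1-C4 is 1.92 Å long (0.10).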